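`C[N+:9](C)(C)[N-:7][C:1](=[O:5])[CH2:2]c1cccnc1`

One position changes in this series, the group on C2, and seven groups are tried there: 3-pyridyl, (methoxycarbonyl)methyl, 2-fluorophenyl, 1,3-dioxolan-2-yl, ethoxycarbonyl, acetoxymethyl and dimethylcarbamoyl. What has to be known before any energy is worth reading? To begin with, what the seven have in common, and one member as drawn can show that: `C[N+:9](C)(C)[N-:7][C:1](=[O:5])[CH2:2]c1cccnc1>>C[N:9](C)C.c1cncc([CH2:2][N:7]=[C:1]=[O:5])c1`. The reactant, `C[N+:9](C)(C)[N-:7][C:1](=[O:5])[CH2:2]c1cccnc1`, has a carbonyl carbon C1 that holds O5, the methylene carbon C2 and the negatively charged N7. N7 is bonded to N9, which bears three methyl groups and a positive charge. On the product side N9 stands in a neutral amine of its own, and C2 is bonded to N7, which has a double bond to C1. Three bonds are in question in every member: C2-N7 forms, C2-C1 breaks and N7-N9 breaks. C1-N7 rises to a double bond in the same step. The group on C2 travels with C2 from C1 to N7.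

What differs, then, and where does it sit? Every group stands directly on C2, the atom that changes partners. The 3-pyridyl and 2-fluorophenyl groups are six-membered rings, and the 1,3-dioxolan-2-yl group is a five-membered ring. In these three members a ring carbon is bonded to C2, and in the 1,3-dioxolan-2-yl member that carbon also holds two oxygen atoms. The ethoxycarbonyl member, `CCOC(=O)[CH2:2][C:1](=[O:5])[N-:7][N+:9](C)(C)C`, and the dimethylcarbamoyl member, `CN(C)C(=O)[CH2:2][C:1](=O)[N-:7][N+:9](C)(C)C`, put a carbonyl carbon on C2. The (methoxycarbonyl)methyl member, `COC(=O)C[CH2:2][C:1](=[O:5])[N-:7][N+:9](C)(C)C`, and the acetoxymethyl member, `CC(=O)OC[CH2:2][C:1](=[O:5])[N-:7][N+:9](C)(C)C`, put a second methylene carbon next to C2, and the ester group lies beyond it.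

The drawings stop there: how high the climb is for each group, they leave open. What follows is electronic energy at ωB97M-V/def2-TZVP on geometries from B3LYP-D3(BJ)/def2-SVP in the gas phase, with each barrier counted from the reactant at its lowest located minimum, wherever nothing else is named. How high does each member have to go? The calculation ranks them, in rising order of the barrier in electronic energy above the reactant at its lowest located minimum at ωB97M-V/def2-TZVP//B3LYP-D3(BJ)/def2-SVP in the gas phase: the 2-fluorophenyl member, 36.9 kcal/mol, and the 3-pyridyl member, 37.5 kcal/mol, about the same; the 1,3-dioxolan-2-yl member, 39.5 kcal/mol, and the dimethylcarbamoyl member, 40.0 kcal/mol, and the acetoxymethyl member, 40.2 kcal/mol, and the (methoxycarbonyl)methyl member, 40.3 kcal/mol, and the ethoxycarbonyl member, 40.3 kcal/mol, about the same. The series spans a range of 3.4 kcal/mol between the lowest and the highest value of the barrier in electronic energy above the reactant at its lowest located minimum at ωB97M-V/def2-TZVP//B3LYP-D3(BJ)/def2-SVP in the gas phase in the series.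

A sceptic now wants to test one quantity at a time against that order. Now the reaction energies. In rising order of the reaction energy in electronic energy between the separate, relaxed molecules of the two sides at ωB97M-V/def2-TZVP//B3LYP-D3(BJ)/def2-SVP in the gas phase: the 1,3-dioxolan-2-yl member, -16.1 kcal/mol; the ethoxycarbonyl member, -14.3 kcal/mol, and the dimethylcarbamoyl member, -14.2 kcal/mol, about the same; the 2-fluorophenyl member, -12.9 kcal/mol, and the (methoxycarbonyl)methyl member, -12.8 kcal/mol, and the acetoxymethyl member, -12.5 kcal/mol, about the same; the 3-pyridyl member, -11.3 kcal/mol. Does the reaction energy go along with the barrier here?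

Among the seven members, in every pair that differs in both, the lower barrier in electronic energy above the reactant at its lowest located minimum at ωB97M-V/def2-TZVP//B3LYP-D3(BJ)/def2-SVP in the gas phase goes with the higher reaction energy between the separate, relaxed molecules of the two sides; in two further pairs the barrier differs though the reaction energy does not.

The next thing to ask about is the saddle point itself. How close has N7 come to C2 there? For the two members with a six-membered ring, the optimised structures have a C2-N7 distance of 2.08 Å at the transition state of the 2-fluorophenyl member and a C2-N7 distance of 2.08 Å at the transition state of the 3-pyridyl member. The two members with a carbonyl carbon on C2 show a C2-N7 distance of 2.03 Å at the transition state of the dimethylcarbamoyl member and a C2-N7 distance of 2.02 Å at the transition state of the ethoxycarbonyl member. The remaining three stand at a C2-N7 distance of 2.02 Å at the transition state of the (methoxycarbonyl)methyl member, a C2-N7 distance of 2.01 Å at the transition state of the acetoxymethyl member and a C2-N7 distance of 1.99 Å at the transition state of the 1,3-dioxolan-2-yl member. And the C2-N7 distances at the transition state, do they go along with the barrier?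

Among the seven members, in every pair that differs in both, the lower barrier in electronic energy above the reactant at its lowest located minimum at ωB97M-V/def2-TZVP//B3LYP-D3(BJ)/def2-SVP in the gas phase goes with the longer C2-N7 distance at the transition state.

The charge on C2 comes next. The charges are IAO charges and the bond orders are of Wiberg's kind, in the IAO basis, at B3LYP-D3(BJ)/def2-SVP. In rising order of the charge on C2 at the reactant end of the path: the dimethylcarbamoyl member, -0.33 e, and the ethoxycarbonyl member, -0.33 e, about the same; the 1,3-dioxolan-2-yl member, -0.28 e, and the 2-fluorophenyl member, -0.28 e, and the 3-pyridyl member, -0.28 e, and the acetoxymethyl member, -0.28 e, and the (methoxycarbonyl)methyl member, -0.26 e, about the same. Across the series the barrier in electronic energy above the reactant at its lowest located minimum at ωB97M-V/def2-TZVP//B3LYP-D3(BJ)/def2-SVP in the gas phase shows no usable straight-line relation with the charge on C2 at the reactant end of the path.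

Where on the path does the saddle point stand? The transition state is central in all seven members. One member can serve for a closer look at the three bonds, and the 1,3-dioxolan-2-yl member still lacks two of its distances. Its optimised structure has a C2-C1 distance of 1.78 Å at the transition state of the 1,3-dioxolan-2-yl member and an N7-N9 distance of 2.26 Å. Which bond has come furthest there, N7-N9 or one of the two at C2? At the transition state of the 1,3-dioxolan-2-yl member, C2-N7 is less advanced than N7-N9, and N7-N9 is further along than C2-C1 at the transition state of the 1,3-dioxolan-2-yl member.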